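How high is the barrier of the step `c1c[n:3]cc(Oc2ccc3CCN(CCc3c2)C2CCC2)c1.[Cl:4][CH2:8]C(NC)=O>>C1C(CC1)N1CCc2c(CC1)ccc(Oc1ccc[n+:3](c1)[CH2:8]C(NC)=O)c2.[Cl-:4]`, and what lengths do N3-C8 and C8-Cl4 have at the saddle point?

The forecaster could see the structures, the bonds that change and what was asked; it could see no number of the calculation. The substrate is a pyridine bearing an aryloxy group, and the benzene ring of that group is fused to a seven-membered ring with a cyclobutyl group on its nitrogen. The pyridine nitrogen is N3. In the chloroacetamide, C8 is the methylene carbon between the carbonyl group and Cl4. N3-C8 forms and C8-Cl4 breaks. The change drawn is a displacement of halide from an alkyl halide by the ring nitrogen of a pyridine-type heteroarene.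

The forecaster reasoned that two neutral partners give a pyridinium cation and a chloride anion. It thought that this separation of charge should make the step costly. The forecaster argued that the carbonyl group next to C8 should make that carbon more electrophilic. It also thought that the amide hydrogen should turn toward the departing chloride and hold it. It assumed that the distant ring amine and the cyclobutyl group should play almost no direct part. It judged that these features should reduce the cost of the step without removing it. For the geometry, it expected C8-Cl4 to be clearly stretched from its normal length at the saddle point. It expected N3-C8 to remain longer there than the final bond.

Behind geometries and energies stands a neural network potential, OrbMol v2. Throughout, values are gas-phase free energy (298 K and 1 atm, Grimme's treatment of low modes), measured from the complex of both partners, where nothing else is named. For this step the calculation arrives at a 32.6 kcal/mol barrier. The blind guess of 25.0 kcal/mol for the barrier lay 7.6 kcal/mol too low. The path began from a single initial conformer.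

For the two changing bonds, bond orders (Wiberg) and charges come from GFN2-xTB. The saddle point has N3-C8 with a bond order of 0.38 in the transition state beside C8-Cl4 with a bond order of 0.48. At the carbon-chlorine bond, the reactant side shows C8-Cl4 measuring 1.79 Å at the reactant end of the path, and the optimised saddle point has a C8-Cl4 length of 2.33 Å at the saddle point. The guess of 2.35 Å for C8-Cl4 was 0.02 Å too long. At the new bond, the product side shows N3-C8 of length 1.49 Å at the product end of the path, and the saddle point has N3-C8 measuring 1.97 Å at the saddle point. The forecast of 1.97 Å for N3-C8 came out right to the printed digit. The potential imitates ωB97M-V in def2-TZVPD.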